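The groups on the reacting atoms can be read straight off the drawing: `CC(=O)[C:4]#[N+:1][N-:2]C.Br[C:5]#[CH:3]>>CC(=O)[c:4]1[n:1][n:2](C)[cH:3][c:5]1Br`. The step drawn here, read from left to right, is a 1,3-dipolar cycloaddition of a nitrile imine to an alkyne. In the nitrile imine `C[N-:2][N+:1]#[C:4]C(C)=O`, the carbon end C4 carries an acetyl group and is joined by a triple bond to N1, which holds the formal positive charge. N1 is bonded on to N2, the other end of the chain, which holds the formal negative charge and bears a methyl group. The partner `[CH:3]#[C:5]Br` is a terminal bromoalkyne: C5 carries the bromine, C3 carries a hydrogen, and a triple bond joins C5 to C3. Two bonds form, C4-C5 and N2-C3, and each joins an end of the nitrile imine to an end of the alkyne. C4, with its acetyl group, meets the bromine-bearing C5; N2, with its methyl group, meets the hydrogen-bearing C3. C4-N1 and C5-C3, both triple as drawn, become ring bonds. The product `CC(=O)[c:4]1[n:1][n:2](C)[cH:3][c:5]1Br` is a pyrazole, a five-membered ring with bromine on C5 beside the acetyl group on C4. The geometries come from B3LYP-D3(BJ)/def2-SVP; the barriers, electronic energies in the gas phase, count from the separated molecules. The barrier of this step: 12.2 kcal/mol at M06-2X/def2-TZVP; 9.9 kcal/mol at ωB97M-V/def2-TZVP; the move, -2.3 kcal/mol. Its class, 112 steps computed alike, has a median of -1.5 kcal/mol for that change, with eight of ten from -2.1 kcal/mol to -1.1 kcal/mol: this step lies under the lower end of that span. The barrier at ωB97M-V/def2-TZVP of a next step computed alike is estimated by its barrier at M06-2X/def2-TZVP with the class's median added, give or take 0.6 kcal/mol: it held in eight of ten or more of these steps. Taken as it is, this step's barrier at M06-2X/def2-TZVP misses the one at ωB97M-V/def2-TZVP by 2.3 kcal/mol; once the median is added the distance is 0.8 kcal/mol (the sum: 10.7 kcal/mol): outside the allowance. The 112 steps counted include this step.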